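Notes to self, starting at the reactant end of the path, where two separate molecules stand on the left of this reaction: `c1ccc(C/[CH:7]=[S+:4]/[O-:9])cc1.FC(F)(F)[C:8]#[C:5]C(F)(F)F>>FC(F)(F)[C:8]1=[C:5](C(F)(F)F)[O:9][S:4][C@H:7]1Cc1ccccc1`

The step drawn here, read from left to right, is a 1,3-dipolar cycloaddition of a sulfine (a thiocarbonyl oxide) to an alkyne.

Reading the left side. In the sulfine, S4 is the central atom of the chain C7, S4, O9: C7 is double-bonded to S4, and S4 is single-bonded to O9. S4 carries the formal plus charge, O9 the formal minus. C7 holds one hydrogen and a benzyl group. The alkyne is a triple bond between C8 and C5, and each of these two carbons carries one trifluoromethyl group.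

Reading the right side. The product has a ring of five atoms, going round as C7, S4, O9, C5, C8 and back to C7. S4 and O9 are still bonded to each other in that ring, C7 keeps its hydrogen and benzyl group, and the trifluoromethyl groups stay on C5 and C8. Both formal charges are gone.

Comparing the two sides, two bonds form: C7-C8 joins the two molecules at one end of the chain, O9-C5 at the other. C7-S4 drops to a single bond. C8-C5 is drawn triple on the left and double on the right.

Two conventions for everything below. Energies are given in electronic energy at B3LYP-D3(BJ)/def2-SVP in the gas phase, unless something else is named, and a barrier is counted from the complex of the two partners. And by bond order is meant the Wiberg bond order in the IAO basis, by charge the IAO charge.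

Open points, taken in turn along the path.

Where does the transition state lie? The transition state comes at 43% of the stretch of the path in which the bonds change. Judged by how far the bond changes have come, the transition state is early. The reacting atoms there form a ring of five: C7, S4, O9, C5, C8. Two atom pairs to look at, C7-C8 and O9-C5: at 43% of the stretch of the path in which the bonds change the electronic energy at B3LYP-D3(BJ)/def2-SVP in the gas phase is 11.0 kcal/mol above the complex of the two partners, with C7-C8 at 2.37 Å (bond order 0.27), O9-C5 at 2.00 Å (0.35).

How high is the barrier? The calculation gives an 11.0 kcal/mol barrier in electronic energy above the complex of the two partners at B3LYP-D3(BJ)/def2-SVP in the gas phase. Beside it stands a 17.8 kcal/mol barrier in electronic energy above the complex of the two partners at ωB97M-V/def2-TZVP//B3LYP-D3(BJ)/def2-SVP in the gas phase.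

Do C7-C8 and O9-C5 change together or one after the other? At the transition state, O9-C5 and C7-C8 are about equally far along. Per bond, O9-C5 reaches half of its change at 55% of the stretch of the path in which the bonds change, and C7-C8 reaches half of its change at 58% of that stretch.

How many stages does the path have? The path runs in one stage.

Next stop on the path, with C7-C8 and O9-C5 again: at 97% of the stretch of the path in which the bonds change the electronic energy at B3LYP-D3(BJ)/def2-SVP in the gas phase is 34.2 kcal/mol below the complex of the two partners, with C7-C8 at 1.65 Å (bond order 0.94), O9-C5 at 1.38 Å (1.06).

At 97% of that stretch the path is not yet at its end: the energy there lies 30.7 kcal/mol above the minimum at the product end of the path. The step has a reaction energy in electronic energy between the minima at the two ends of the path at B3LYP-D3(BJ)/def2-SVP in the gas phase that comes to -64.9 kcal/mol. Oxidised sulfur needs a larger basis than def2-SVP. With the geometries unchanged, a better level, ωB97M-V/def2-TZVP, gives this step a reaction energy of -55.6 kcal/mol.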